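You asked: given `FC(F)(F)[C:5]1=[C:1](C(F)(F)F)[C@:3]2(c3ccc(Br)cc3)O[C@H:7]1[CH:2]=[CH:6]2>>FC(F)(F)[c:5]1[c:1](C(F)(F)F)[c:3](-c2ccc(Br)cc2)o[cH:7]1.[CH:6]#[CH:2]`, which bonds change, how high is the barrier, and what does the transition state look like?

The forecaster thought that the whole step would be driven by the birth of a furan ring out of the bicycle. As drawn, from left to right, this step is a retro-Diels-Alder loss of an alkyne from a 7-oxanorbornadiene to a furan.

Let us read the structures together, slowly. The reactant is a bicycle with two bridgeheads, C3 and C7. Three links join them: the oxygen; the path through C1 and C5, which carry one trifluoromethyl group each and share a double bond; and the bridge of C2 and C6, which has a double bond of its own. C3 is quaternary and carries the bromophenyl group, while C7 carries a single hydrogen. The bonds that break are C3-C6 and C7-C2. When both are gone, C2 and C6 leave as acetylene, `[CH:6]#[CH:2]`, and the ring of C1, C5, C7, the oxygen and C3 stays behind as the furan `FC(F)(F)[c:5]1[cH:7]o[c:3](-c2ccc(Br)cc2)[c:1]1C(F)(F)F`. Both sides keep the oxygen bonded to C3 and C7, and the bromophenyl group stays on C3. As drawn, C2-C6 goes from a double bond to a triple bond.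

From here the forecaster reasoned that the two bridgeheads would behave differently. It expected the stretching of C3-C6 to put radical or cationic character on C3, where the aryl ring could spread it out. It expected C7 to have no such help. The forecaster concluded that C3-C6 should be the longer of the two breaking bonds at the transition state. Both bonds should lie well beyond bonding distance with the departing fragment still short of linear, so the transition state was expected to sit roughly midway. The forecaster reasoned that the loss of so small a fragment would be costly. It also expected the new furan to make the step strongly favourable, and it reasoned that this would lower the barrier compared with an ordinary cycloreversion to an alkene. The forecaster judged the trifluoromethyl groups too remote to do more than fine-tune that barrier.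

Now for the calculation. Its saddle point has a single imaginary frequency of 570i cm-1, and the path runs in one stage. Which bonds stretch in that motion? C3-C6 makes up 42% of the stretching of the two breaking bonds in the imaginary mode, and C7-C2 makes up 58% of the stretching of the two breaking bonds in the imaginary mode.

Take the bond at the aryl-bearing bridgehead. The path starts from a C3-C6 distance of 1.56 Å at the reactant end of the path. The optimised saddle point has a C3-C6 distance of 2.20 Å at the transition state, and the forecast of 2.30 Å for C3-C6 was 0.10 Å too long, which counts as a hit.

On the hydrogen-bearing side the structures show a C7-C2 distance of 1.55 Å at the reactant end of the path and a C7-C2 distance of 2.06 Å at the transition state. The forecast of 2.10 Å for C7-C2 was 0.04 Å too long, which counts as a hit.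

Next come the bond orders. By bond order is meant the Wiberg bond order in the IAO basis, by charge the IAO charge, at B3LYP-D3(BJ)/def2-SVP. The two breaking bonds carry a C3-C6 bond order of 0.36 at the transition state and a C7-C2 bond order of 0.44. The departing unit carries a C2-C6 bond order of 2.47. In the ring that stays behind, the calculation has a C3-C1 bond order of 1.24, a C5-C7 bond order of 1.25 and a C1-C5 bond order of 1.49.

How far has each breaking bond come? C3-C6 has made 63% of its change in bond order, and C7-C2 has made 55% of its change in bond order. On average the two breaking bonds stand at 59% of their change in bond order, and the blind forecast that the transition state would be central holds: this is a central transition state.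

That leaves the height of the climb. Unless something else is named, an energy here is a free energy (low modes after Grimme, 1 M) at ωB97X-D/def2-TZVP on geometries from B3LYP-D3(BJ)/def2-SVP in the gas phase, and a barrier is counted from the reactant at its lowest located minimum. For this step the calculation arrives at a barrier in free energy (low modes after Grimme, 1 M) above the reactant at its lowest located minimum at ωB97X-D/def2-TZVP//B3LYP-D3(BJ)/def2-SVP in the gas phase that comes to 37.1 kcal/mol. The blind forecast of 31.0 kcal/mol for the barrier in free energy (low modes after Grimme, 1 M) above the reactant at its lowest located minimum at ωB97X-D/def2-TZVP//B3LYP-D3(BJ)/def2-SVP in the gas phase was 6.1 kcal/mol too low.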